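In the ketene `O=[C:2]=[CH:6]F` a fluorine atom and one hydrogen sit on the terminal carbon C6, and C6 is double-bonded to the central carbon C2, which carries the ketene oxygen. In `O=[C:2]=[CH:6]Cl` a chlorine atom takes the place of that fluorine, and nothing else in the ketene is altered. The partner in both reactions is the aldehyde `C1COC(C[CH:5]=[O:1])O1`: C5 bears one hydrogen, a double bond to O1 and a methylene group leading to a five-membered ring with two oxygens. That ring holds no reacting atom. The reactions as drawn are `O=[C:2]=[CH:6]F.C1COC(C[CH:5]=[O:1])O1>>O=[C:2]1[C@@H:6](F)[C@@H:5](CC2OCCO2)[O:1]1` and `O=[C:2]=[CH:6]Cl.C1COC(C[CH:5]=[O:1])O1>>O=[C:2]1[C@H:6](Cl)[C@H:5](CC2OCCO2)[O:1]1`. C6 joins C5 and C2 joins O1, so a four-membered ring closes. C6-C2 drops to a single bond, and C5-O1 drops to a single bond as well. The varied group therefore sits directly on an atom that gains a new bond, next to C2, which gains one too.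

The forecaster reasoned that O1 would add to C2 in advance of the other bond, leaving C6 partly carbanionic. It argued that both halogens would help by withdrawing electrons and lowering the empty orbital of the ketene. It thought that fluorine would withdraw more strongly, but that its compact lone pairs would repel the charge on C6 from close by. It also judged fluorine to be the stronger pi donor into the ketene carbon-carbon bond, which would leave C6 less willing to accept charge. Chlorine was expected to spread the charge better through its polarizability. The forecaster concluded that this advantage would outweigh the inductive pull of fluorine. It expected the chloro member to have the lower barrier, and it expected a definite gap between the two.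

Energies are given in electronic energy at ωB97M-V/def2-TZVP//B3LYP-D3(BJ)/def2-SVP in the gas phase, unless something else is named, and a barrier is counted from the separated molecules. On the order of the two barriers, the blind forecast that the chloro member would have the lower barrier does not hold: the barrier in electronic energy above the separated molecules at ωB97M-V/def2-TZVP//B3LYP-D3(BJ)/def2-SVP in the gas phase for the fluoro member, 13.2 kcal/mol, is lower than that for the chloro member, 18.5 kcal/mol. The blind forecast of 1.5 kcal/mol for the gap by which the chloro member would lie below the other, both barriers taken in electronic energy above the separated molecules at ωB97M-V/def2-TZVP//B3LYP-D3(BJ)/def2-SVP in the gas phase, came out 6.8 kcal/mol too large. Side by side, the barrier in electronic energy above the separated molecules at ωB97M-V/def2-TZVP//B3LYP-D3(BJ)/def2-SVP in the gas phase of the chloro member lies 5.3 kcal/mol above that of the fluoro member.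

The two transition states come next. Charges are IAO charges and bond orders are Wiberg bond orders in the IAO basis, at B3LYP-D3(BJ)/def2-SVP. The transition state is early in both members. The halogen stands on C6. The bond to ask about now is C6-C5, at that very atom. The two members are about the same in the share of its change in bond order that C6-C5 has made and the charge on C5, all at the transition state. The other new bond is C2-O1, one atom away from the halogen. Here the share of its change in bond order that C2-O1 has made at the transition state of the fluoro member, 34%, is smaller than that at the transition state of the chloro member, 42%. On the atom that bears the halogen, the charge on C6 at the transition state of the chloro member, -0.31 e, is more negative than that at the transition state of the fluoro member, -0.01 e. At its neighbour, the charge on C2 at the transition state of the chloro member, 0.43 e, is more positive than that at the transition state of the fluoro member, 0.40 e. O1 carries a charge of -0.39 e on O1 at the transition state of the fluoro member, against a charge of -0.37 e on O1 at the transition state of the chloro member.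

The step ends at the closed rings `O=C1O[C@H](CC2OCCO2)[C@@H]1F` and `O=C1O[C@@H](CC2OCCO2)[C@H]1Cl`, and for these the reaction energy in electronic energy between the separate, relaxed molecules of the two sides at ωB97M-V/def2-TZVP//B3LYP-D3(BJ)/def2-SVP in the gas phase for the fluoro member, -45.8 kcal/mol, is lower than that for the chloro member, -38.4 kcal/mol. The barrier in electronic energy above the separated molecules at B3LYP-D3(BJ)/def2-SVP in the gas phase for the fluoro member, 8.6 kcal/mol, is lower than that for the chloro member, 13.3 kcal/mol.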